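Notes to self on the fragmentation of `C#C/C(N)=C(/C)C(C)=O`. The forecaster could see the drawn structures, the list of bonds that change, and the question asked. It could not see a single length, bond order or energy from the calculation.

What the drawing says. The whole step is `C#[C:5]/[C:2](N)=[C:7](/C)[C:3](C)=O>>C#[C:5][C:3](C)=O.C[C:7]#[C:2]N`. C2 carries the amino group and the ethynyl group, whose inner carbon is C5. C7 carries a methyl group and the acetyl group, whose carbonyl carbon is C3. In the step C2-C5 breaks, C3-C7 breaks and C3-C5 forms. The ethynyl group therefore ends up on the carbonyl carbon, giving `C#[C:5][C:3](C)=O`, and what remains of the alkene is `C[C:7]#[C:2]N`, where C2 and C7 are drawn with a triple bond. The reacting atoms C2, C5, C3 and C7 close a ring of four atoms at the transition state.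

Now the forecast. The forecaster pictured the step as a shift of the ethynyl carbon from C2 to C3 that has to go along with the cleavage next to the carbonyl carbon. It reasoned that a neutral closed-shell molecule would offer such a shift no favourable orbital arrangement, and it expected a demanding climb of the kind it associated with fragmentations that lack a proper pericyclic route. The forecaster thought that the amino group and the carbonyl group stabilise the starting material through the double bond, and that the fragments would give this up. The forecaster judged the amino-substituted alkyne to be a poorly stabilised product. From this it expected the energy balance to be unfavourable, and it expected the transition state to come late and to look like the products. Both breaking bonds should therefore be long at the saddle point, in the forecaster's view.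

On to the calculation, geometry before energy. The optimised starting structure has C2-C5 at 1.43 Å at the reactant end of the path and C3-C7 at 1.48 Å. At the saddle point the bond from C2 to the ethynyl carbon is found as C2-C5 at 2.14 Å at the transition state. The forecast of 2.05 Å for C2-C5 was 0.09 Å too short, which counts as a hit. The bond next to the carbonyl carbon is a different matter, with C3-C7 at 1.59 Å. On that distance, the forecast of 2.15 Å for C3-C7 was 0.56 Å too long. The new bond stands as C3-C5 at 1.70 Å, against C3-C5 at 1.47 Å at the product end of the path.

A convention I need before reading how far each bond has come: bond orders are Wiberg bond orders in the IAO basis and charges are IAO charges, at B3LYP-D3(BJ)/def2-SVP. In these terms C2-C5 has covered 77% of the way to its product bond order at the transition state, and C3-C5 has covered 67% of the way to its product bond order. For the remaining bond, C3-C7 has covered 26% of the way to its product bond order. The sequence is stated directly: along the path C3-C7 lags behind C2-C5, and along the path C2-C5 and C3-C5 change together. Also worth noting that the path runs in one stage. The vibration at the saddle point has a single imaginary frequency of 595i cm-1, and C2-C5 makes up 66% of the stretching of the three forming and breaking bonds in the imaginary mode. Averaging is the way to place the saddle point on the path: on average the three forming and breaking bonds stand at 57% of their change in bond order at the transition state. Regarding the position, the blind forecast that the transition state would be late does not hold: the transition state is central.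

Finally the energies. Convention for these: barriers are counted from the minimum at the reactant end of the path; unless something else is named they are given in electronic energy, in the gas phase, at ωB97M-V/def2-TZVP//B3LYP-D3(BJ)/def2-SVP. The balance between the two ends is a reaction energy of 44.6 kcal/mol in electronic energy between the minima at the two ends of the path at ωB97M-V/def2-TZVP//B3LYP-D3(BJ)/def2-SVP in the gas phase. For the height of the saddle point I checked the other two methods too, which give a barrier in electronic energy above the minimum at the reactant end of the path at B3LYP-D3(BJ)/def2-SVP in the gas phase that comes to 92.6 kcal/mol and a barrier in electronic energy above the minimum at the reactant end of the path at M06-2X/def2-TZVP//B3LYP-D3(BJ)/def2-SVP in the gas phase that comes to 93.5 kcal/mol. The reference value is a barrier in electronic energy above the minimum at the reactant end of the path at ωB97M-V/def2-TZVP//B3LYP-D3(BJ)/def2-SVP in the gas phase that comes to 91.9 kcal/mol. Against that value, the blind forecast of 54.0 kcal/mol for the barrier in electronic energy above the minimum at the reactant end of the path at ωB97M-V/def2-TZVP//B3LYP-D3(BJ)/def2-SVP in the gas phase was 37.9 kcal/mol too low.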